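Question: how does `C[c:2]1[cH:1]o[c:5](O)[c:3]1C` close to the bicyclic isomer `CC1=C(C)[C@]2(O)O[C@H]12`, where on the path does the transition state lie, and how high is the barrier?

Start with the structures as drawn. The reactant is a five-membered ring of four carbon atoms and one oxygen atom. C1 carries a hydrogen atom and is joined to the ring oxygen. C5 is joined to the same oxygen and carries a hydroxyl group. C2 and C3 each carry a methyl group. With labels the step is `C[c:2]1[cH:1]o[c:5](O)[c:3]1C>>C[C:2]1=[C:3](C)[C@:5]2(O)O[C@@H:1]21`. One new bond is drawn: C5-C1 forms, across the ring. The oxygen atom stays attached to both C1 and C5, so a three-membered ring closes, and C1, C2, C3 and C5 are left as a four-membered ring that shares an edge with it. In the product the one remaining double bond is drawn between C2 and C3.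

What would one expect from these structures alone? The forecaster reasoned that the delocalized ring must give up much stabilization as the two carbon atoms become tetrahedral. It reasoned that the product, two small fused rings, should lie high in energy. The forecaster argued that the hydroxyl and methyl groups would help only slightly against these costs. It thought that the closure would also be orbitally disfavoured in the geometry imposed by the ring, so the barrier was expected to exceed ordinary pericyclic values. The forecaster inferred that a transition state on such a climb should look like the product. The forecaster pictured only one bond-forming motion, so no intermediate plateau was expected.

Now follow the path. On conventions, energies are given in electronic energy at B3LYP-D3(BJ)/def2-SVP in the gas phase, unless something else is named, and a barrier is counted from the minimum at the reactant end of the path; by bond order is meant the Wiberg bond order in the IAO basis, by charge the IAO charge. The thing to watch is the distance between the two carbon atoms next to the oxygen. At the reactant end of the stretch, 2% into the stretch of the path in which the bonds change, the electronic energy at B3LYP-D3(BJ)/def2-SVP in the gas phase stands at 87.0 kcal/mol above the minimum at the reactant end of the path; C5-C1 is 2.10 Å long (bond order 0.16). The next thing to locate is the saddle point, and the calculation finds that the transition state lies at 35% of the stretch of the path in which the bonds change. On its position: the blind forecast that the transition state would be late does not hold: judged by how far the bond changes have come, the transition state is central. As for the new bond itself, C5-C1 is half changed at 41% of the stretch of the path in which the bonds change. Look next at the same two atoms near the product end, where 95% into the stretch of the path in which the bonds change, the electronic energy at B3LYP-D3(BJ)/def2-SVP in the gas phase stands at 72.7 kcal/mol above the minimum at the reactant end of the path; C5-C1 is 1.53 Å long (bond order 0.88). On the shape of the path: the blind forecast that the path would run in one stage holds: along the path the bonds change in one stage.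

How high is the top? The calculation gives a barrier in electronic energy above the minimum at the reactant end of the path at B3LYP-D3(BJ)/def2-SVP in the gas phase that comes to 90.9 kcal/mol. Beside it stands a barrier in electronic energy above the minimum at the reactant end of the path at ωB97M-V/def2-TZVP//B3LYP-D3(BJ)/def2-SVP in the gas phase that comes to 87.7 kcal/mol. On the height: the blind forecast of 65.0 kcal/mol for the barrier in electronic energy above the minimum at the reactant end of the path at B3LYP-D3(BJ)/def2-SVP in the gas phase was 25.9 kcal/mol too low.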